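`C[C:4](=O)[O:6][N-:3][C:7](=[O:8])[C:9](C)(C)C1OCCO1`

Let us start with the anion on the board and walk along its chain. N3 carries the formal negative charge and has two neighbours. One is O6, which bears an acetyl group through C4. The other is C7, a carbonyl carbon with O8 on it. Next to C7 stands C9, a quaternary carbon with two methyl groups and a five-membered ring holding two oxygen atoms.

We write the step out in full: `C[C:4](=O)[O:6][N-:3][C:7](=[O:8])[C:9](C)(C)C1OCCO1>>C[C:4](=O)[O-:6].C[C:9](C)(C1OCCO1)[N:3]=[C:7]=[O:8]`.

The step drawn here, read from left to right, is a Lossen rearrangement of an O-acyl hydroxamate anion to an isocyanate and a carboxylate ion.

One bond forms and two break: C9-N3 forms, C9-C7 breaks, N3-O6 breaks. In the drawn product, C7-N3 rises to a double bond. How high is the saddle point that joins these structures? Is that height one number or several, and from where do we count it?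

For this discussion, the level is ωB97M-V/def2-TZVP//B3LYP-D3(BJ)/ma-def2-SVP (with p functions on hydrogen) in a conductor-like polarizable continuum model of water, the energies are given in electronic energy and a barrier is counted from the reactant at its lowest located minimum, unless something else is named; the geometries were optimised in that medium too. In the calculation, the bare surface carries a barrier of 33.1 kcal/mol in electronic energy above the reactant at its lowest located minimum at ωB97M-V/def2-TZVP//B3LYP-D3(BJ)/ma-def2-SVP (with p functions on hydrogen) in a conductor-like polarizable continuum model of water. With the zero-point term in place, we have a barrier of 30.5 kcal/mol in electronic energy with zero-point energy above the reactant at its lowest located minimum at ωB97M-V/def2-TZVP//B3LYP-D3(BJ)/ma-def2-SVP (with p functions on hydrogen) in a conductor-like polarizable continuum model of water. Enthalpy comes next, as a barrier of 31.0 kcal/mol in enthalpy above the reactant at its lowest located minimum at ωB97M-V/def2-TZVP//B3LYP-D3(BJ)/ma-def2-SVP (with p functions on hydrogen) in a conductor-like polarizable continuum model of water.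

The free energy of activation is the difference in Gibbs free energy between the saddle point and the starting minimum, the quantity that enters the rate in transition state theory.

The harmonic treatment gives a barrier of 30.0 kcal/mol in free energy (harmonic, 1 atm) above the reactant at its lowest located minimum at ωB97M-V/def2-TZVP//B3LYP-D3(BJ)/ma-def2-SVP (with p functions on hydrogen) in a conductor-like polarizable continuum model of water. With the low modes handled after Grimme, the figure is a barrier of 29.9 kcal/mol in free energy (low modes after Grimme, 1 atm) above the reactant at its lowest located minimum at ωB97M-V/def2-TZVP//B3LYP-D3(BJ)/ma-def2-SVP (with p functions on hydrogen) in a conductor-like polarizable continuum model of water. Now the standard state. The harmonic treatment comes to a barrier of 30.0 kcal/mol in free energy (harmonic, 1 M) above the reactant at its lowest located minimum at ωB97M-V/def2-TZVP//B3LYP-D3(BJ)/ma-def2-SVP (with p functions on hydrogen) in a conductor-like polarizable continuum model of water. The Grimme treatment of the low modes comes to a barrier of 29.9 kcal/mol in free energy (low modes after Grimme, 1 M) above the reactant at its lowest located minimum at ωB97M-V/def2-TZVP//B3LYP-D3(BJ)/ma-def2-SVP (with p functions on hydrogen) in a conductor-like polarizable continuum model of water.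

What about the zero of the count? We go back to electronic energy for this question. A minimum lies at the reactant end of the path, and it is a starting point of its own. Counted from there, the step has a barrier of 31.1 kcal/mol in electronic energy above the minimum at the reactant end of the path at ωB97M-V/def2-TZVP//B3LYP-D3(BJ)/ma-def2-SVP (with p functions on hydrogen) in a conductor-like polarizable continuum model of water.

Where does the step lead? The step shows a -40.9 kcal/mol reaction energy in electronic energy between the minima at the two ends of the path at B3LYP-D3(BJ)/ma-def2-SVP (with p functions on hydrogen) in a conductor-like polarizable continuum model of water. The step ends with a -36.2 kcal/mol reaction energy in electronic energy between the minima at the two ends of the path at ωB97M-V/def2-TZVP//B3LYP-D3(BJ)/ma-def2-SVP (with p functions on hydrogen) in a conductor-like polarizable continuum model of water.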